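Which bonds change in the step `C[C:3]([CH3:1])=[CH:9][C-:4](C)[N+:2]#[C:6]c1cccc(F)c1>>C[C:3](=[CH2:1])/[CH:9]=[C:4](C)\[N:2]=[CH:6]\c1cccc(F)c1`, and where does its barrier stand among the steps of its class?

C1 is a methyl carbon on C3, and it carries the hydrogen H1. C3 bears a second methyl group and is drawn double to C9, a carbon with one hydrogen. C9 is joined to C4, the carbon with the formal negative charge, which bears a methyl group of its own and is bonded to N2. N2 carries the formal positive charge and is drawn triple to C6, and C6 bears a phenyl ring with a fluorine meta to the point of attachment. As drawn, from left to right, this step is a [1,6] shift of hydrogen from a methyl group, cis to the dipole on the far carbon of the vinyl group, to the nitrile carbon of a C-vinyl nitrile ylide, giving a 2-azatriene.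

The reactant is one neutral molecule with its two formal charges on the adjacent atoms C4 and N2. The chain from C1 to C6 runs through C3, C9, C4 and N2. H1 passes from one end of that chain to the other: the H1-C1 bond breaks and the H1-C6 bond forms. In the same step C1-C3 rises to a double bond, C3-C9 drops to a single bond and C9-C4 rises to a double bond. The triple bond at nitrogen is drawn double in the product. The product `[CH2:1]=[C:3](C)/[CH:9]=[C:4](C)\[N:2]=[CH:6]\c1cccc(F)c1` carries no formal charge; C1 is a methylene end, and C6 bears the former H1 beside the aryl ring.

Both barriers are electronic energies in the gas phase, counted from the reactant at its lowest located minimum, on geometries from B3LYP-D3(BJ)/def2-SVP. At M06-2X/def2-TZVP this step's barrier is 15.1 kcal/mol, at ωB97M-V/def2-TZVP 14.5 kcal/mol: a move by -0.6 kcal/mol. Among the 166 steps of its class computed alike the median move is -1.0 kcal/mol; between -1.5 kcal/mol and -0.7 kcal/mol lie eight of ten: this step lies over the upper end of that span. For a next step computed alike expect the barrier at ωB97M-V/def2-TZVP within 0.5 kcal/mol of its barrier at M06-2X/def2-TZVP plus the class's median: the sum lay that near in eight of ten or more of the steps counted. With nothing added this step's barriers at M06-2X/def2-TZVP and at ωB97M-V/def2-TZVP lie 0.6 kcal/mol apart; the sum comes to 14.1 kcal/mol with the median, 0.4 kcal/mol away: within the allowance; the allowance is the greater distance from the median to an end of the span, so a step past the end nearer the median may still lie within it. This step does not belong to the 166 steps counted.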